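A: The forecaster had the two drawn structures, `C=C=CC(N)(N)C(=O)O` and `C=C(C=C(N)N)C(=O)O`, the list of bonds that change, and the method and medium. It had no number from the calculation.

B: What do the drawings themselves say?

A: With labels the step is `C=[C:1]=[CH:4][C:9](N)(N)[C:6](=O)O>>C=[C:1]([C:6](=O)O)[CH:4]=[C:9](N)N`. In the reactant the carboxyl carbon C6 is bonded to C9, the carbon that bears two amino groups. C9 is bonded to C4, and C4 is double-bonded to the central allene carbon C1. In the product C6 is bonded to C1. So C6-C9 breaks and C6-C1 forms. C1-C4 drops to a single bond, and C9-C4 rises to a double bond. The reacting atoms C6, C9, C4 and C1 make a ring of four atoms at the transition state.

B: How did the forecaster reason toward a barrier?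

A: The forecaster pictured C6 bound partly to both C1 and C9 at the saddle point. It reasoned that C9 would take on positive character as its bond to C6 stretched, and that the two nitrogen lone pairs would stabilise it. The forecaster thought the carboxyl group could carry the negative charge through its two oxygens. It reasoned that such a polarised transition state should bring down the cost of a demanding thermal shift. The forecaster judged the product to be the more stable side, and it expected a moderate barrier.

B: And the position of the transition state?

A: The forecaster argued that a product of greater stability should bring the saddle point before the middle, but it thought the amount of bond reorganisation would hold it back. Its guess was a central transition state. It expected the breaking bond to be stretched somewhat and the forming bond to be long still.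

B: Then the geometry.

A: The calculation gives lengths of 2.11 Å for C6-C9 and 1.92 Å for C6-C1 at the transition state.

B: What about the bond orders there? Name the scheme.

A: As to the scheme, bond orders are Wiberg bond orders in the IAO basis and charges are IAO charges, at B3LYP-D3(BJ)/def2-SVP on the data set's geometries. The calculation gives a bond order of 0.33 for C6-C9 at the transition state and a bond order of 0.47 for C6-C1. The two framework bonds of the ring show a bond order of 1.74 for C1-C4 and a bond order of 1.05 for C9-C4.

B: As shares of each bond's change?

A: On the two bonds to C6: C6-C9 has made 63% of its change in bond order, and C6-C1 has made 49% of its change in bond order. On average the two forming and breaking bonds stand at 56% of their change in bond order.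

B: The forecaster spoke of polarisation. Which charges are there?

A: The calculation finds C6 with a charge of 0.36 e, C9 with a charge of 0.26 e and C1 with a charge of 0.04 e.

B: Now the energies. By which convention?

A: As to convention, barriers are counted from the reactant as the data set optimised it on its own; unless something else is named they are given in electronic energy, in the gas phase, at B3LYP-D3/TZVP. The energies are the RGD1 data set's own, at B3LYP-D3/TZVP; the set assigned the saddle point to this reaction with a trained classifier and reports no path followed from it at a DFT level; bond orders and charges are ours, at B3LYP-D3(BJ)/def2-SVP on the data set's geometries. The data set lists this step in the opposite direction: the side told here as the reactant is the one that it lists as the product, and the barrier told here is counted from the data set's own energies of the saddle point and of that side.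

B: How high is the barrier?

A: The calculation gives a 52.1 kcal/mol barrier in electronic energy at B3LYP-D3/TZVP in the gas phase (above the reactant as the data set optimised it on its own).

B: And the two sides against each other?

A: The calculation gives a -26.1 kcal/mol reaction energy in electronic energy at B3LYP-D3/TZVP in the gas phase (between the molecules of the two sides, each as the data set optimised it on its own). For the way back it gives a reverse barrier of 78.2 kcal/mol in electronic energy at B3LYP-D3/TZVP in the gas phase (above the product as the data set optimised it on its own).

B: Then item by item. The position?

A: On the position: the blind forecast that the transition state would be central holds: the saddle point is central.

B: The breaking bond?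

A: On C6-C9: the blind forecast of 1.95 Å for C6-C9 at the transition state was 0.16 Å too short.

B: The forming bond?

A: On C6-C1: the forecast of 2.25 Å for C6-C1 was 0.33 Å too long.

B: And the barrier?

A: On the barrier: the blind forecast of 30.0 kcal/mol for the barrier in electronic energy at B3LYP-D3/TZVP in the gas phase (above the reactant as the data set optimised it on its own) was 22.1 kcal/mol too low.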